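In `Cc1cccc[n:5]1` the ring nitrogen N5 carries no substituent of its own, and its two ring neighbours differ: one is the carbon bearing the methyl group, the other is an unsubstituted ring carbon. In `C[CH:9](C)[Cl:6]` the carbon C9 bears two methyl groups, one hydrogen and the chlorine Cl6. The step as drawn is `Cc1cccc[n:5]1.C[CH:9](C)[Cl:6]>>Cc1cccc[n+:5]1[CH:9](C)C.[Cl-:6]`. In this one step N5-C9 forms and C9-Cl6 breaks. The left side holds two neutral molecules, while the right side holds a ring cation with its formal positive charge on N5 and a chloride anion. As drawn, from left to right, this step is a Menshutkin-type alkylation of an azine at nitrogen by an alkyl halide.

From these structures, N5 would be expected to attack C9 from the side opposite Cl6. The forecaster reasoned that the two methyl groups on C9 should hinder this approach. The methyl group next to N5 was thought to stand where the incoming isopropyl group must go. The forecaster judged that the small electron donation of that methyl group should count for little against this penalty. Chloride was thought to be a reasonable but not excellent leaving group. The forecaster concluded that these features should push the barrier up.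

The forecaster reasoned that making two ions from neutral partners should be costly in itself, and it argued that solvation of the ions should recover much of that cost. The forecaster expected the cation to be less stabilised with its isopropyl group pressed against the ring methyl group. It expected the step to end slightly uphill of the reactant complex.

What follows is electronic energy at ωB97M-V/def2-TZVP on geometries from B3LYP-D3(BJ)/ma-def2-SVP (with p functions on hydrogen) in a conductor-like polarizable continuum model of acetonitrile wherever nothing else is named, with each barrier counted from the complex of the two partners; the geometries were optimised in that medium too. For the passage over the saddle point, the calculation finds a 25.3 kcal/mol barrier in electronic energy above the complex of the two partners at ωB97M-V/def2-TZVP//B3LYP-D3(BJ)/ma-def2-SVP (with p functions on hydrogen) in a conductor-like polarizable continuum model of acetonitrile. The blind forecast of 33.0 kcal/mol for the barrier in electronic energy above the complex of the two partners at ωB97M-V/def2-TZVP//B3LYP-D3(BJ)/ma-def2-SVP (with p functions on hydrogen) in a conductor-like polarizable continuum model of acetonitrile came out 7.7 kcal/mol too high.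

This one saddle point can be quoted in several kinds of energy, each correct on its own terms. Adding the zero-point term brings a 24.6 kcal/mol barrier in electronic energy with zero-point energy above the complex of the two partners at ωB97M-V/def2-TZVP//B3LYP-D3(BJ)/ma-def2-SVP (with p functions on hydrogen) in a conductor-like polarizable continuum model of acetonitrile. Enthalpy comes next, with a 24.3 kcal/mol barrier in enthalpy above the complex of the two partners at ωB97M-V/def2-TZVP//B3LYP-D3(BJ)/ma-def2-SVP (with p functions on hydrogen) in a conductor-like polarizable continuum model of acetonitrile. Free energy with every mode treated as harmonic yields a 26.2 kcal/mol barrier in free energy (harmonic, 1 atm) above the complex of the two partners at ωB97M-V/def2-TZVP//B3LYP-D3(BJ)/ma-def2-SVP (with p functions on hydrogen) in a conductor-like polarizable continuum model of acetonitrile. With the treatment of the low modes changed, the calculation arrives at a 25.0 kcal/mol barrier in free energy (low modes after Grimme, 1 atm) above the complex of the two partners at ωB97M-V/def2-TZVP//B3LYP-D3(BJ)/ma-def2-SVP (with p functions on hydrogen) in a conductor-like polarizable continuum model of acetonitrile.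

One choice remains open for a free energy. The standard state of a free energy for a dissolved species is the reference pressure or concentration at which that species is counted. Referred to the other standard state, the harmonic treatment yields a 26.2 kcal/mol barrier in free energy (harmonic, 1 M) above the complex of the two partners at ωB97M-V/def2-TZVP//B3LYP-D3(BJ)/ma-def2-SVP (with p functions on hydrogen) in a conductor-like polarizable continuum model of acetonitrile. The treatment of the low modes, referred to that same state, gives a 25.0 kcal/mol barrier in free energy (low modes after Grimme, 1 M) above the complex of the two partners at ωB97M-V/def2-TZVP//B3LYP-D3(BJ)/ma-def2-SVP (with p functions on hydrogen) in a conductor-like polarizable continuum model of acetonitrile.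

There remains the place where the step leads. The step closes with a -12.8 kcal/mol reaction energy in electronic energy between the minima at the two ends of the path at ωB97M-V/def2-TZVP//B3LYP-D3(BJ)/ma-def2-SVP (with p functions on hydrogen) in a conductor-like polarizable continuum model of acetonitrile. The blind forecast of 5.0 kcal/mol for the reaction energy in electronic energy between the minima at the two ends of the path at ωB97M-V/def2-TZVP//B3LYP-D3(BJ)/ma-def2-SVP (with p functions on hydrogen) in a conductor-like polarizable continuum model of acetonitrile came out 17.8 kcal/mol too high. The calculation also returns a -20.2 kcal/mol reaction energy in electronic energy between the minima at the two ends of the path at B3LYP-D3(BJ)/ma-def2-SVP (with p functions on hydrogen) in a conductor-like polarizable continuum model of acetonitrile.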